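The forecaster could see the structures, the bonds that change, the level and the medium; it could see no number from the calculation. The step as drawn is `[BH3-:1][NH3+:3].CC(C)(C)[C:9](C(F)(F)F)=[O:7]>>[BH2:1][NH2:3].CC(C)(C)[C@@H:9](C(F)(F)F)[OH:7]`. The step drawn here, read from left to right, is a transfer of two hydrogens from an amine borane to a carbonyl group. Partner A is `[BH3-:1][NH3+:3]`, which bears B1, N3, H3 and H1, and partner B is `CC(C)(C)[C:9](=[O:7])C(F)(F)F`, which bears O7 and C9.

Reading the drawing, B1 carries H1 and N3 carries H3. C9 is the carbonyl carbon, and it bears a trifluoromethyl group and a tert-butyl group. In the product the former H1 stands on C9 and the former H3 stands on O7, so H1-C9 and H3-O7 form while B1-H1 and H3-N3 break. C9-O7 drops to a single bond.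

The forecaster reasoned that the trifluoromethyl group would make C9 an unusually good acceptor of hydride, and that this transfer would drive the step. With such an acceptor, B1-H1 should need only a modest stretch at the saddle point. The forecaster thought that O7 would become a good acceptor of a proton only once the hydride had begun to arrive, so H3-N3 should lengthen only slightly. The forecaster judged that the tert-butyl group would add a moderate penalty to the approach, and that the trifluoromethyl group would outweigh it. The forecaster expected an exothermic step. It concluded that this and the electrophilic carbonyl carbon would put the saddle point on the reactant side. The forecaster then guessed a value for the barrier and for each of those two lengths.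

Now to the calculation. The saddle point it locates has a single imaginary frequency of 587i cm-1, and along the path the bonds change in one stage. Of the stretching of the four forming and breaking bonds in the imaginary mode, H1-C9 makes up 56%.

How high is that saddle point? The level is ωB97M-V/def2-TZVP//B3LYP-D3(BJ)/def2-SVP in the gas phase and the energies are given in electronic energy, unless something else is named; a barrier is counted from the complex of the two partners. The climb comes out as an 8.6 kcal/mol barrier in electronic energy above the complex of the two partners at ωB97M-V/def2-TZVP//B3LYP-D3(BJ)/def2-SVP in the gas phase. The blind forecast of 16.0 kcal/mol for the barrier in electronic energy above the complex of the two partners at ωB97M-V/def2-TZVP//B3LYP-D3(BJ)/def2-SVP in the gas phase was 7.4 kcal/mol too high. For the step as a whole, the calculation gives a reaction energy of -24.1 kcal/mol in electronic energy between the minima at the two ends of the path at ωB97M-V/def2-TZVP//B3LYP-D3(BJ)/def2-SVP in the gas phase.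

The energy of the saddle point can also be split up. On the cost side stands 15.3 kcal/mol of electronic energy to distort partner A into its transition-state shape at B3LYP-D3(BJ)/def2-SVP in the gas phase. Beside it stands 14.2 kcal/mol of electronic energy to distort partner B into its transition-state shape at B3LYP-D3(BJ)/def2-SVP in the gas phase. The other side of the ledger holds an electronic interaction energy of -35.9 kcal/mol between the two distorted partners at the transition state at B3LYP-D3(BJ)/def2-SVP in the gas phase.

Next come the bonds that have to let go. On the nitrogen side, the path runs from an H3-N3 distance of 1.03 Å at the reactant end of the path to an H3-N3 distance of 1.11 Å at the transition state. The forecast of 1.12 Å for H3-N3 was 0.01 Å too long, which counts as a hit. On the boron side, it runs from a B1-H1 distance of 1.23 Å at the reactant end of the path to a B1-H1 distance of 1.36 Å at the transition state. The forecast of 1.38 Å for B1-H1 was 0.02 Å too long, which counts as a hit.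

The two arriving hydrogens stand with an H1-C9 distance of 1.44 Å and an H3-O7 distance of 1.44 Å. The path ends with an H1-C9 distance of 1.11 Å at the product end of the path and an H3-O7 distance of 0.97 Å.

For the electrons, the charges are IAO charges and the bond orders are of Wiberg's kind, in the IAO basis, at B3LYP-D3(BJ)/def2-SVP. Partner A has given up 0.27 e of charge at the transition state, and partner B has taken up 0.27 e of charge at the transition state. On the oxygen, the charge runs from -0.38 e on O7 at the reactant end of the path to -0.53 e on O7 at the transition state. On the boron, it runs from -0.34 e on B1 at the reactant end of the path to -0.17 e on B1 at the transition state. The hydrogen in transit to carbon goes from -0.06 e on H1 at the reactant end of the path to 0.02 e on H1 at the transition state.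

How far has each bond come? Around H3, H3-N3 has covered 24% of the way to its product bond order, and H3-O7 has covered 25% of the way to its product bond order. Around H1, B1-H1 has covered 43% of the way to its product bond order, and H1-C9 has covered 40% of the way to its product bond order. On average the four forming and breaking bonds stand at 33% of their change in bond order, with a synchronicity of 0.83 at the transition state. The blind forecast that the transition state would be early holds: the transition state is early.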